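In the reaction `CO[C:9]1=[CH:7][C@@H:5]2[CH:2]=[CH:3][C@@:11]1(C)[C:4](=O)[O:6]2>>CO[c:9]1[c:11](C)[cH:3][cH:2][cH:5][cH:7]1.O=[C:4]=[O:6]`, a methyl group sits on the reacting carbon C11 and a methoxy group on its neighbour C9, while the other reacting ring carbon, C5, bears one hydrogen. As drawn, from left to right, this step is a retro-Diels-Alder loss of carbon dioxide from the bicyclic adduct of a 2-pyrone and an alkyne. The reactant `CO[C:9]1=[CH:7][C@@H:5]2[CH:2]=[CH:3][C@@:11]1(C)[C:4](=O)[O:6]2` contains a six-membered carbocycle of C2, C3, C11, C9, C7 and C5, with double bonds drawn at C3-C2 and C9-C7. A two-atom lactone bridge spans C11 and C5: the carbonyl carbon C4 is attached to C11 and the ring oxygen O6 to C5. Two bonds break, C11-C4 and C5-O6, and the bridge departs as `O=[C:4]=[O:6]`, where O6-C4 rises to a double bond. The carbocycle becomes the benzene ring of `CO[c:9]1[cH:7][cH:5][cH:2][cH:3][c:11]1C`: C11-C3, C11-C9, C2-C5 and C5-C7, drawn single in the reactant, and C3-C2 and C9-C7, drawn double there, are bonds of that ring. One level serves throughout, B3LYP-D3(BJ)/def2-SVP, and the energies are electronic; as its zero a barrier has the reactant at its lowest located minimum; the structures are the gas-phase ones throughout, and a solvent model is laid on them in single-point calculations. This step's barrier is 12.4 kcal/mol in the gas phase and 10.5 kcal/mol in a conductor-like polarizable continuum model of acetonitrile; that makes a shift of -1.9 kcal/mol. Taking the 367 counted steps of the class together, this change of medium moves the barrier by -1.0 kcal/mol in the median; -1.8 kcal/mol to -0.2 kcal/mol covers eight of ten steps; this step, itself counted, lies below that span. If a further step of this class is in question, the estimate of the barrier in the conductor-like model of acetonitrile is the value in the gas phase less 1.0 kcal/mol, in most cases within 0.8 kcal/mol, the farthest that the span runs from its median; no error of a continuum model is in that margin, only the spread of the shift; with 0.8 kcal/mol of margin on 1.0 kcal/mol, eight cases of ten share the sign of the shift, while its size runs from -1.8 kcal/mol to -0.2 kcal/mol. For the step at hand, 12.4 kcal/mol less 1.0 kcal/mol gives 11.4 kcal/mol, and the calculation in the conductor-like model of acetonitrile has 10.5 kcal/mol; the gap, 0.9 kcal/mol, lies outside the margin; had nothing been taken off, 1.9 kcal/mol would lie between the two.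

How often such an estimate holds was counted on some computed cases of the class; for further cases it may hold less often.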